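Student: What does the path look like for this step, `CC(C)Oc1cccc[c:3]1[O:2][C:6](C)=[S:7]>>CC(C)Oc1cccc[c:3]1[S:7][C:6](C)=[O:2]`?

Tutor: Let us take it slowly and start at the reactant end of the path, with `CC(C)Oc1cccc[c:3]1[O:2][C:6](C)=[S:7]`. A benzene ring carries two oxygen substituents on neighbouring carbons. One is an isopropoxy group: its atoms carry no labels, and its bonds stay as they are in the drawing. The other substituent is the one to watch. Ring carbon C3 is bonded to O2, O2 is bonded to C6, C6 bears a methyl group, and C6 has a double bond to S7. So the chain leaving the ring runs C3, O2, C6, S7, with the sulfur at its end.

Now read the other side, `CC(C)Oc1cccc[c:3]1[S:7][C:6](C)=[O:2]`. The same four atoms are there, connected in a new way: C3 is bonded to S7, S7 is bonded to C6, and C6 has a double bond to O2. The methyl group stays on C6, and the ring keeps its isopropoxy group. Comparing the two drawings, C3-S7 forms and C3-O2 breaks. O2-C6 rises to a double bond, and C6-S7 drops to a single bond. As drawn, from left to right, this step is a 1,3 shift of an aryl group from oxygen to sulfur in O-aryl thiono compounds.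

Numbers need a convention. The setting, unless another is named: electronic energy, B3LYP-D3(BJ)/def2-SVP, the gas phase, with a barrier measured from the minimum at the reactant end of the path. The bond orders are of Wiberg's kind, in the IAO basis and the charges are IAO charges.

With that in hand, walk along the path and keep your eye on C3, the atom that changes partners. Its two contacts are C3-S7 and C3-O2. 2% of the way along the stretch of the path in which the bonds change, the electronic energy at B3LYP-D3(BJ)/def2-SVP in the gas phase lies 17.0 kcal/mol above the minimum at the reactant end of the path; C3-S7 measures 2.59 Å (bond order 0.06), C3-O2 measures 1.46 Å (0.91).

Next comes the top of the climb. Where does the transition state lie? The transition state lies at 50% of the stretch of the path in which the bonds change. What do C3-S7 and C3-O2 measure at that point? 50% of the way along the stretch of the path in which the bonds change, the electronic energy at B3LYP-D3(BJ)/def2-SVP in the gas phase lies 43.6 kcal/mol above the minimum at the reactant end of the path; C3-S7 measures 2.29 Å (bond order 0.54), C3-O2 measures 1.88 Å (0.43). How high is that transition state? The calculation gives a barrier of 43.6 kcal/mol at B3LYP-D3(BJ)/def2-SVP in the gas phase, in electronic energy, above the minimum at the reactant end of the path, and beside it stands a barrier of 45.6 kcal/mol at ωB97M-V/def2-TZVP//B3LYP-D3(BJ)/def2-SVP in the gas phase, in electronic energy, above the minimum at the reactant end of the path. How far have C3-S7 and C3-O2 changed in bond order there? The two forming and breaking bonds have made 54% of their change in bond order at the transition state, on average: by that measure (under 40% early, over 60% late) it is central; where it lies on the way, in per cent of the stretch, is another measure. Along the path the bonds change in one stage.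

Look once more at C3-S7 and C3-O2. 73% of the way along the stretch of the path in which the bonds change, the electronic energy at B3LYP-D3(BJ)/def2-SVP in the gas phase lies 34.7 kcal/mol above the minimum at the reactant end of the path; C3-S7 measures 2.14 Å (bond order 0.83), C3-O2 measures 2.08 Å (0.14). From the point at 73% of that stretch the energy has 46.4 kcal/mol yet to fall to the minimum at the product end of the path. The whole step has a -11.7 kcal/mol reaction energy at B3LYP-D3(BJ)/def2-SVP in the gas phase, in electronic energy, between the minima at the two ends of the path.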